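`C/C=[CH:6]\[NH:9][CH:7]=[O:8]`

Which bonds have to be made and broken here, C6-O8 or C6-N9? Start from the reaction as drawn, `C/C=[CH:6]\[NH:9][CH:7]=[O:8]>>[H]/[N:9]=[CH:7]/[O:8]/[CH:6]=C\C`. Sorted by what happens to the bonds, this step stands with steps that start from one molecule, from two public data sets, recomputed at one level, in which likewise a carbon-oxygen bond forms, a carbon-nitrogen bond breaks, a carbon-nitrogen single bond becomes a double bond and a carbon-oxygen double bond becomes a single bond. Membership goes by the changing bonds and by which of them share an atom, not by what else the molecule bears; the largest member has 10 non-hydrogen atoms.

What is the reactant? You have a formamide: C7 bears one hydrogen and a double bond to O8, and its third bond goes to N9. What else does N9 carry? One hydrogen and the alkenyl carbon C6. C6 bears a hydrogen of its own and a double bond to the next carbon, and that carbon carries a hydrogen and the methyl group, drawn cis to N9 across the double bond. Where does the alkenyl group end up? C6-N9 breaks and C6-O8 forms, so the group passes from nitrogen to oxygen. And what happens between C7 and its two neighbours? C7-N9 rises to a double bond and C7-O8 drops to a single bond. How many atoms take part in the change? At the saddle point C6, N9, C7 and O8 form a ring of four atoms. The product is a formimidate: O8 now links C7 to C6, and N9 bears its hydrogen and the double bond to C7.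

In this class one molecule passes through the saddle point; level, geometries and harmonic frequencies: B3LYP-D3(BJ)/def2-SVP, gas phase; both barriers count from the minimum at the reactant end of the path. No vibration is ever at rest; what all of them keep at absolute zero is the zero-point energy, and its change enters the barrier. For this step the calculation gives 67.4 kcal/mol in electronic energy and 65.0 kcal/mol with zero-point energy: its correction is -2.4 kcal/mol. Counted over 111 of the class's steps, the correction has a median of -2.5 kcal/mol; the middle four fifths reach from -2.8 kcal/mol to -1.6 kcal/mol; the step told here lies inside that range. Taking 2.5 kcal/mol off the electronic barrier of each of these steps gave the one with zero-point energy to within 0.9 kcal/mol in at least four cases in five: the margin to keep. The rule's answer for this step is 64.9 kcal/mol, the calculated barrier 65.0 kcal/mol; they part by 0.1 kcal/mol: inside the margin.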